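Let us begin with what the forecaster has on the board and what it lacks. It has the two drawn structures, `[CH2:4]=[CH:9]/[CH:6]=[CH:2]\[C@@H:8](C)O[Si](C)(C)C` and `C/C=C\C=C(/C)O[Si](C)(C)C`, the bonds that change, and the question. It has no geometry, no energy and no bond order of the calculation.

We read the drawing ourselves for a moment. H8 sits on C8, the carbon that also carries a methyl group and the silyloxy oxygen. C8 is joined to C2, and the chain runs on through C6 and C9 to the methylene end C4. In the product the former H8 is bonded to C4. So H8-C8 breaks and H8-C4 forms. The drawn double bonds move along the chain: C2-C6 drops to a single bond, C8-C2 rises to a double bond. C9-C4 drops to a single bond, C6-C9 rises to a double bond.

Now the forecast. The forecaster pictured the hydrogen sliding from one end of the five-carbon array to the other while it bridges the two termini. It reasoned that no separation of charge is needed, so that substituents should matter only moderately. The forecaster thought that the oxygen lone pair on C8 would weaken the breaking bond to hydrogen and would stabilise the double bond that develops there. It expected the product to be the more stable side, since the oxygen would conjugate with the new diene. The forecaster argued that this favourable energy balance should pull the saddle point toward the reactant side, so that the breaking bond would be stretched less than the forming bond would still be open. For the barrier, the forecaster reasoned that the unsubstituted parent shift would set the scale and that the oxygen and the energy balance should trim it somewhat.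

We turn to the optimised saddle point, and we take the geometry first. On the forming side we find H8-C4 measuring 1.43 Å at the transition state. The forecast of 1.52 Å for H8-C4 is 0.09 Å longer than the calculated value and counts as a hit. On the breaking side the structure has H8-C8 measuring 1.42 Å. For this second distance, the forecast of 1.38 Å for H8-C8 is 0.04 Å shorter than the calculated value and counts as a hit.

Distances are one way of asking where the hydrogen is; bond orders are another. A word on definitions: bond orders are Wiberg bond orders in the IAO basis and charges are IAO charges, at B3LYP-D3(BJ)/def2-SVP. At the hydrogen we read a bond order of 0.46 for H8-C4 at the transition state and a bond order of 0.45 for H8-C8. Along the carbon chain the same analysis shows a bond order of 1.26 for C8-C2, a bond order of 1.49 for C2-C6 and a bond order of 1.43 for C6-C9. The methylene end closes the list with a bond order of 1.39 for C9-C4. Counted as progress, H8-C4 stands at 48% of its change in bond order, and H8-C8 stands at 51% of its change in bond order. For the changing bonds as a set, the analysis yields a synchronicity of 0.97 at the transition state. As to where the saddle point lies along the path, the blind forecast that the transition state would be early does not hold: the saddle point is central.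

What remains is the energy, and here we need a convention: the level is ωB97M-V/def2-TZVP//B3LYP-D3(BJ)/def2-SVP in the gas phase and the energies are given in electronic energy, unless something else is named; a barrier is counted from the minimum at the reactant end of the path. From one end of the path to the other, the calculation finds a reaction energy in electronic energy between the minima at the two ends of the path at ωB97M-V/def2-TZVP//B3LYP-D3(BJ)/def2-SVP in the gas phase that comes to -7.0 kcal/mol. The climb to the saddle point comes out as a 34.5 kcal/mol barrier in electronic energy above the minimum at the reactant end of the path at ωB97M-V/def2-TZVP//B3LYP-D3(BJ)/def2-SVP in the gas phase. On that height, the blind forecast of 30.0 kcal/mol for the barrier in electronic energy above the minimum at the reactant end of the path at ωB97M-V/def2-TZVP//B3LYP-D3(BJ)/def2-SVP in the gas phase lies 4.5 kcal/mol under the calculated value.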